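`C[C@H:1](OC(F)(F)F)[C:5](=O)[CH:6]=[N+:9]=[N-:2]`

A ketone carbonyl carbon, C5, stands between a diazo carbon, C6, and a stereogenic carbon, C1, in the step as drawn: `C[C@H:1](OC(F)(F)F)[C:5](=O)[CH:6]=[N+:9]=[N-:2]>>C[C@H:1](OC(F)(F)F)[CH:6]=[C:5]=O.[N:9]#[N:2]`. As drawn, from left to right, this step is a Wolff rearrangement. The reactant, `C[C@H:1](OC(F)(F)F)[C:5](=O)[CH:6]=[N+:9]=[N-:2]`, is a diazo ketone. C1 carries a methyl group, one hydrogen and the oxygen of a trifluoromethoxy group, and its fourth bond goes to C5. C6 carries one hydrogen and is drawn doubly bonded to N9. N9 bears the formal positive charge, and N2, at the end of the chain, bears the formal negative charge. Two molecules stand on the right of the arrow: the ketene `C[C@@H:1]([CH:6]=[C:5]=O)OC(F)(F)F` and dinitrogen, `[N:9]#[N:2]`, made up of N9 and N2. In the drawing, C1-C6 forms, C1-C5 breaks and C6-N9 breaks. C1, with its three substituents, passes from C5 to C6. C5-C6, drawn single in the reactant, rises to a double bond. N9-N2, drawn double in the reactant, is a triple bond in the dinitrogen. As its zero a barrier has the reactant at its lowest located minimum; the level is B3LYP-D3(BJ)/def2-SVP throughout, and the kind of energy is electronic; nothing was optimised in a solvent model: the gas-phase geometries are kept, and the energy in such a model is computed on them as they are. This step's barrier stands at 46.9 kcal/mol in a conductor-like polarizable continuum model of acetonitrile and at 47.3 kcal/mol in the SMD (solvation model based on density) continuum model of acetonitrile; that makes a shift of +0.4 kcal/mol. With 110 steps of this class counted, eight of ten shifts lie from +0.3 kcal/mol to +0.8 kcal/mol, around a median of +0.6 kcal/mol; this step belongs to those counted and lies within that span. For a further step that belongs to this class, its barrier in the conductor-like model of acetonitrile plus 0.6 kcal/mol stands for the one in the SMD model of acetonitrile, plus or minus 0.3 kcal/mol, the span's greatest distance from the median; the margin speaks of the shift alone and leaves open whether either model is right. On the present step 46.9 kcal/mol plus 0.6 kcal/mol comes out at 47.5 kcal/mol, beside 47.3 kcal/mol computed in the SMD model of acetonitrile, a distance of 0.2 kcal/mol, inside the margin; the barrier in the conductor-like model of acetonitrile, left as it is, lies 0.4 kcal/mol from the value computed in the SMD model of acetonitrile. On the same geometries the more reliable ωB97M-V/def2-TZVP puts this step's gas-phase barrier 8.8 kcal/mol lower than B3LYP-D3(BJ)/def2-SVP does.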